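The forecaster saw the structures, the bonds that change, the level, the medium and the question asked. It saw no calculated number of any kind. The drawing was all it had to reason from, so the drawing comes next, with its labels. Labelled, the step is `CC[C@@H]1[C@@H](C(=O)OC)[C@H:1]2[CH:9]=[N:3][C@:8]1(C)[N:2]=[N:4]2>>CC[C@@H]1[C@@H](C(=O)OC)[CH:1]=[CH:9][N:3]=[C:8]1C.[N:4]#[N:2]`.

The step drawn here, read from left to right, is a retro-Diels-Alder loss of dinitrogen from the bicyclic adduct of an azine and an alkene.

Start with the reactant and walk round it. C1 and C8 are the two bridgeheads, and three two-atom bridges join them. One bridge is the azo unit, with N4 on C1, N2 on C8 and a double bond between the two nitrogens. The second bridge is C9 and N3, also joined by a double bond, with C9 on C1 and N3 on C8. The third bridge is a pair of saturated carbons: the one on C1 bears the ester group, and the one on C8 bears the ethyl group. C8 also carries a methyl group, so it has no hydrogen, while C1 has one.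

Two bonds break, C8-N2 and N4-C1. That sets N2 and N4 free as dinitrogen, so the N2-N4 bond rises to a triple bond. What stays behind is a six-membered ring of C1, C9, N3, C8 and the two saturated carbons. In that ring C1-C9 rises to a double bond, C8-N3 rises to a double bond and C9-N3 drops to a single bond.

The forecaster reasoned that the step should run strongly downhill because a very stable small molecule leaves. The forecaster concluded that so exergonic a step should have an early transition state. Both breaking bonds would be stretched only moderately at that point. The forecaster judged that quaternary C8 with its methyl group would let C8-N2 stretch the more easily, and it expected C8-N2 to end up longer than N4-C1. The forecaster argued that the azo group and the forming conjugation should weaken the breaking bonds. It still expected a real climb, for a step that heat could start and that would not go on its own.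

Now the calculation. What do the two breaking bonds measure? The optimised path has C8-N2 measuring 1.52 Å at the reactant end of the path, then C8-N2 measuring 1.80 Å at the transition state. The forecast of 2.15 Å for C8-N2 was 0.35 Å too long. The other bond shows N4-C1 measuring 1.51 Å at the reactant end of the path, then N4-C1 measuring 1.84 Å at the transition state. The forecast of 2.02 Å for N4-C1 was 0.18 Å too long. Set side by side, N4-C1 at the transition state, 1.84 Å, is longer than C8-N2, 1.80 Å.

How high is the climb to that structure? Barriers are counted from the reactant at its lowest located minimum; unless something else is named they are given in free energy (harmonic, 1 atm), in the gas phase, at ωB97M-V/def2-TZVP//B3LYP-D3(BJ)/def2-SVP. Across the methods used, keeping the structures of the saddle point and of the minima on both sides as B3LYP-D3(BJ)/def2-SVP gave them, the barrier in free energy (harmonic, 1 atm) above the reactant at its lowest located minimum in the gas phase is 4.6 kcal/mol at B3LYP-D3(BJ)/def2-SVP, 8.2 kcal/mol at ωB97X-D/6-311+G(d,p), 9.4 kcal/mol at ωB97X-D/def2-SVP, 7.8 kcal/mol at ωB97X-D/def2-TZVP and 7.7 kcal/mol at ωB97M-V/def2-TZVP. The blind forecast of 24.0 kcal/mol for the barrier in free energy (harmonic, 1 atm) above the reactant at its lowest located minimum at ωB97M-V/def2-TZVP//B3LYP-D3(BJ)/def2-SVP in the gas phase was 16.3 kcal/mol too high.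

The step as a whole carries a reaction energy in free energy (harmonic, 1 atm) between the separate, relaxed molecules of the two sides at ωB97M-V/def2-TZVP//B3LYP-D3(BJ)/def2-SVP in the gas phase that comes to -50.9 kcal/mol. Next comes the medium. Going from the gas phase to the SMD (solvation model based on density) continuum model of toluene at B3LYP-D3(BJ)/def2-SVP, in electronic energy, moves the barrier, counted from the reactant at its lowest located minimum, by 0.9 kcal/mol, which counts as about the same. Going from the gas phase to the SMD (solvation model based on density) continuum model of acetonitrile at B3LYP-D3(BJ)/def2-SVP, in electronic energy, raises the barrier, counted from the reactant at its lowest located minimum, by 2.0 kcal/mol.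

That leaves the look of the saddle point, and for that the electrons have to be counted. The bond orders are of Wiberg's kind, in the IAO basis and the charges are IAO charges, at B3LYP-D3(BJ)/def2-SVP. The two breaking bonds stand at a bond order of 0.58 for C8-N2 at the transition state and a bond order of 0.58 for N4-C1. The pair of leaving nitrogens has a bond order of 2.32 for N2-N4. Inside the ring that stays behind, the three bonds show a bond order of 1.23 for C1-C9, a bond order of 1.23 for C8-N3 and a bond order of 1.60 for C9-N3.

Charges next, each atom beside its own start. For the bridgehead with the methyl group the path has 0.18 e on C8 at the reactant end of the path, then 0.19 e on C8 at the transition state. The other bridgehead has -0.08 e on C1 at the reactant end of the path, then -0.11 e on C1 at the transition state.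

What about the timing of the two breaking bonds? Along the path the bonds change in one stage. Along the path N4-C1 and C8-N2 change together. The pair shares a synchronicity of 0.98 at the transition state. C8-N2 has covered 37% of the way to its product bond order at the transition state, and N4-C1 has covered 38% of the way to its product bond order. On average the two breaking bonds stand at 38% of their change in bond order. On where the saddle point sits along the path, the blind forecast that the transition state would be early holds: the transition state is early.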